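In the reactant `C/[N:7]=[CH:1]/[CH:6]=[CH:4]\[O:3][C:8](=O)c1ccc(C#N)cc1`, O3 is the single-bonded oxygen of an enol ester: it bears the vinylic carbon C4 on one side and, on the other, the carbonyl carbon C8 of a benzoyl group whose ring carries a cyano group para to that carbonyl. N7, at the other end of the chain, is an imine nitrogen that bears a methyl group. The product is `C[N:7](/[CH:1]=[CH:6]\[CH:4]=[O:3])[C:8](=O)c1ccc(C#N)cc1`. The step drawn here, read from left to right, is a 1,5-shift of an acyl group from oxygen to nitrogen. The chain N7, C1, C6, C4, O3 has five atoms, and each of its three carbons bears one hydrogen. In the reactant, N7-C1 and C6-C4 are the double bonds of a conjugated imine and alkene; the methyl group and C6 stand trans across the first, and C1 and O3 stand cis across the second. On the product side the new bond N7-C8 makes N7 an amide nitrogen with three carbon neighbours: the methyl carbon, C1 and C8. O3-C8 breaks, and C8 passes from O3 to N7. C4-O3 rises to a double bond, which makes C4 an aldehyde carbon and O3 its carbonyl oxygen. N7-C1 drops to a single bond, and C6-C4 does too. C1-C6 rises to a double bond, with N7 and C4 cis across it. Each reaction energy is taken between the reactant and the product, each at its lowest located minimum; electronic energies in the gas phase are used throughout; the two levels differ in how the energy is computed, not in the structures: the geometries are those of B3LYP-D3(BJ)/def2-SVP. For this step the calculation gives a reaction energy of -5.6 kcal/mol at B3LYP-D3(BJ)/def2-SVP and of -3.2 kcal/mol at ωB97M-V/def2-TZVP: a shift of +2.4 kcal/mol. For this class (156 counted steps), the median shift is +2.6 kcal/mol and eight of ten fall between +0.7 kcal/mol and +3.4 kcal/mol; among those counted, this step lies inside that span. Given a further step of the class, the estimate of the reaction energy at ωB97M-V/def2-TZVP is the value at B3LYP-D3(BJ)/def2-SVP plus 2.6 kcal/mol, give or take 1.9 kcal/mol, that span's farthest reach from its median; such a margin covers the move from one level to the other and says nothing of the error left at the second. This step by the rule: -5.6 kcal/mol plus 2.6 kcal/mol comes to -3.0 kcal/mol; at ωB97M-V/def2-TZVP the calculation gives -3.2 kcal/mol, a gap of 0.2 kcal/mol, inside the margin.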